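In `CC[C:7]1=[CH:4][C@@H:6](C)[C:2](=[O:5])[CH2:8]1>>CC[C:7](/[CH:4]=[CH:6]\C)=[CH2:8].[C-:2]#[O+:5]`, the two bonds that have to be broken are C6-C2 and C8-C2.

As drawn, from left to right, this step is a cheletropic loss of carbon monoxide from a cyclic ketone to a diene.

What are you looking at on the left? You have a five-membered ring of C7, C4, C6, C2 and C8, with the ketone at C2. C2 has ring bonds to C6 and C8 and a double bond to O5, and O5 is bonded to C2 alone. The ring's carbon-carbon double bond is C4-C7. C7 bears an ethyl group, C4 one hydrogen, C6 one hydrogen and a methyl group, and C8 two hydrogens. C6 is the stereocentre of the ketone, drawn with a defined configuration.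

And which bonds have to be made? Between new pairs of atoms, none: every pair bonded on the right is already bonded on the left, and each remaining change is a change of order. C2-O5 rises to a triple bond, and C2 and O5 stand apart as carbon monoxide, `[C-]#[O+]`. C6-C4 rises to a double bond, C7-C8 rises to a double bond, and C4-C7 drops to a single bond.

Does a hydrogen change places? No: C4, C6 and C8 keep the hydrogens they have on the left.

What is left of the ring? Nothing: the remaining four ring carbons form the open chain of the diene `[CH2:8]=[C:7](/[CH:4]=[CH:6]\C)CC`. New in it are a methylene end at C8, double-bonded to C7, and a double bond between C4 and C6, and C6 has lost its stereocentre. As drawn, C7 and the methyl group stand on one side of that double bond, the cis arrangement.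

B3LYP-D3(BJ)/def2-SVP for energies, geometries and harmonic frequencies alike, an ideal gas at 298.15 K and 1 atm; in this class one molecule passes through the saddle point, and barriers count from the reactant at its lowest located minimum.

A Gibbs free energy of activation adds to the electronic barrier the changes in zero-point energy, thermal enthalpy and, times minus the temperature, entropy.

57.4 kcal/mol in electronic energy, 54.0 kcal/mol in free energy: a correction of -3.4 kcal/mol.

By itself the entropy term is -1.2 kcal/mol: on one molecule's way to the saddle point, translation and nearly all rotation stay as they were.

383 reactions counted for the class: a median correction of -3.0 kcal/mol, four in five between -3.6 kcal/mol and -2.4 kcal/mol; here it lies inside that range.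

For a further reaction of the class: its electronic barrier less 3.0 kcal/mol, margin 0.6 kcal/mol: enough in at least four of five counted reactions.

Here: 57.4 kcal/mol less 3.0 kcal/mol leaves 54.4 kcal/mol, against 54.0 kcal/mol computed: 0.4 kcal/mol apart, inside the margin.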